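`C[B:7](C)[O:5][CH:1]=[CH2:8].C[C@@H](C(F)(F)F)[CH:2]=[O:6]`

Let us start with the ring in which the bonds change, six atoms: C8, C1, O5, B7, O6 and C2. We write up the step as drawn: `C[B:7](C)[O:5][CH:1]=[CH2:8].C[C@@H](C(F)(F)F)[CH:2]=[O:6]>>C[C@@H](C(F)(F)F)[C@@H:2]([CH2:8][CH:1]=[O:5])[O:6][B:7](C)C`. The step drawn here, read from left to right, is an aldol addition of a boron enolate to an aldehyde over a ring of six in which boron passes from the enolate's oxygen to the aldehyde's. To name the two molecules, partner A is `[CH2:8]=[CH:1][O:5][B:7](C)C`, which bears C1, O5, B7 and C8, and partner B is `C[C@H]([CH:2]=[O:6])C(F)(F)F`, which bears C2 and O6.

Now we read the two sides. C8-C2 forms and B7-O6 forms, while O5-B7 breaks. C8-C1 drops to a single bond, O6-C2 drops to a single bond, and C1-O5 rises to a double bond. B7 carries two methyl groups. C8 is a methylene end. C2 is joined to a carbon that bears a methyl group and a trifluoromethyl group.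

That leaves us some open questions. At the saddle point, how long are the three bonds that form or break? The ring there is a chair, and the optimised structure has C8-C2 at 2.37 Å and B7-O6 at 1.61 Å and O5-B7 at 1.51 Å at the transition state. For comparison, the path starts from an O5-B7 distance of 1.38 Å at the reactant end of the path. At the other side we meet a B7-O6 distance of 1.37 Å at the product end of the path and a C8-C2 distance of 1.52 Å.

How far has each bond come? By bond order is meant the Wiberg bond order in the IAO basis, by charge the IAO charge, at B3LYP-D3(BJ)/def2-SVP. Let us look at boron, which trades one oxygen for another. B7-O6 has made 52% of its change in bond order at the transition state, and O5-B7 has made 30% of its change in bond order. B7-O6 is further along than O5-B7 at the transition state. Where does that place the saddle point on the path? On average the three forming and breaking bonds stand at 36% of their change in bond order at the transition state, and the transition state is early.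

Which pairing of frontier orbitals between the partners lies closer? In the calculation, the gap from the HOMO of partner B to the LUMO of partner A at B3LYP-D3(BJ)/def2-SVP, 7.6 eV, is larger than the gap from the HOMO of partner A to the LUMO of partner B at B3LYP-D3(BJ)/def2-SVP, 5.5 eV.

We turn to energies, and here the level is ωB97M-V/def2-TZVP//B3LYP-D3(BJ)/def2-SVP in the gas phase, energies are told in electronic energy and a barrier is measured from the complex of the two partners, save where something else is named. What does it cost to bend each partner into shape? According to the computed structures, the electronic distortion energy of partner B at B3LYP-D3(BJ)/def2-SVP in the gas phase, 7.2 kcal/mol, is smaller than that of partner A, 33.6 kcal/mol. Between the bent partners, the calculation finds an electronic interaction energy of -42.8 kcal/mol between the two distorted partners at the transition state at B3LYP-D3(BJ)/def2-SVP in the gas phase.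

How high is the climb? The calculation gives a barrier of 8.0 kcal/mol in electronic energy above the complex of the two partners at ωB97M-V/def2-TZVP//B3LYP-D3(BJ)/def2-SVP in the gas phase. And where does the step end? The computed path closes with a reaction energy of -23.7 kcal/mol in electronic energy between the minima at the two ends of the path at ωB97M-V/def2-TZVP//B3LYP-D3(BJ)/def2-SVP in the gas phase.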